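`CC(C)O[C:4](=[O:5])[N:9](C)[SiH3:3]`

As someone who makes molecules, I start with what is attached to what. On the left, C4 carries three heteroatoms: the oxygen of an isopropoxy group, the doubly bonded O5, and N9. N9 in turn holds a methyl group and a silyl group, whose silicon is Si3. The step as drawn runs `CC(C)O[C:4](=[O:5])[N:9](C)[SiH3:3]>>CC(C)O/[C:4]([O:5][SiH3:3])=[N:9]\C`. As drawn, from left to right, this step is a 1,3-shift of a silyl group from nitrogen to oxygen.

Reading the two sides bond by bond, Si3-O5 forms and Si3-N9 breaks. N9-C4 rises to a double bond, and C4-O5 drops to a single bond. The isopropoxy group stays on C4 and the methyl group stays on N9. On the right, Si3 sits on O5, and N9 holds the methyl group and its double bond to C4.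

The saddle point of this shift and the minima on both sides were optimised at B3LYP-D3(BJ)/def2-SVP. Every other level named here is a single point on those geometries. So what do I want to know? How high is the barrier, and how far does that number differ from level to level? What reaction energy does each level give?

Energies are given in electronic energy at B3LYP-D3(BJ)/def2-SVP in the gas phase, unless something else is named, and a barrier is counted from the minimum at the reactant end of the path. For the silyl shift, the calculation gives a barrier of 19.2 kcal/mol in electronic energy above the minimum at the reactant end of the path at B3LYP-D3(BJ)/def2-SVP in the gas phase. A single point with another basis set comes to a barrier of 18.5 kcal/mol in electronic energy above the minimum at the reactant end of the path at B3LYP-D3(BJ)/def2-TZVP//B3LYP-D3(BJ)/def2-SVP in the gas phase. A further single point, with another functional and another basis set, gives a barrier of 20.7 kcal/mol in electronic energy above the minimum at the reactant end of the path at ωB97X-D/6-311+G(d,p)//B3LYP-D3(BJ)/def2-SVP in the gas phase.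

Now the two ends of the path. The starting level has a 13.2 kcal/mol reaction energy in electronic energy between the minima at the two ends of the path at B3LYP-D3(BJ)/def2-SVP in the gas phase. The single point with the other basis set has an 11.6 kcal/mol reaction energy in electronic energy between the minima at the two ends of the path at B3LYP-D3(BJ)/def2-TZVP//B3LYP-D3(BJ)/def2-SVP in the gas phase. The remaining single point has a 14.9 kcal/mol reaction energy in electronic energy between the minima at the two ends of the path at ωB97X-D/6-311+G(d,p)//B3LYP-D3(BJ)/def2-SVP in the gas phase.

That leaves the shifts of the barrier, taken in the same order of levels. Going from B3LYP-D3(BJ)/def2-SVP to B3LYP-D3(BJ)/def2-TZVP//B3LYP-D3(BJ)/def2-SVP, in electronic energy in the gas phase, moves the barrier, counted from the minimum at the reactant end of the path, by 0.7 kcal/mol, which counts as about the same. Then comes the last of the three levels: going from B3LYP-D3(BJ)/def2-SVP to ωB97X-D/6-311+G(d,p)//B3LYP-D3(BJ)/def2-SVP, in electronic energy in the gas phase, raises the barrier, counted from the minimum at the reactant end of the path, by 1.5 kcal/mol.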